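In the reactant `O=C(C/[CH:4]=[N:8]/[CH3:2])[N:9]=[CH2:6]` a carbonyl group stands in the middle. On one side it bears the nitrogen N9, which is doubly bonded to the terminal methylene carbon C6. On the other side a methylene group leads to C4, the carbon of a second carbon-nitrogen double bond; its nitrogen N8 carries the methyl carbon C2, and H2 is one of the hydrogens on C2.

What has to change to reach `O=C1C[CH:4]([N:8]=[CH2:2])[N:9]1[CH3:6]`? C4-N9 forms, so a ring of four atoms closes that holds the carbonyl carbon, the methylene carbon, C4 and N9. C2-H2 breaks and C6-H2 forms, which turns C6 into a methyl group on N9. C6-N9 drops to a single bond, C4-N8 drops to a single bond, and C2-N8 rises to a double bond, leaving a new methylene end at C2.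

How are these atoms arranged at the saddle point? There the reacting atoms C2, H2, C6, N9, C4 and N8 form a ring of six atoms.

By what convention are the energies of this step given? The saddle point and the minima on both sides were optimised at B3LYP-D3(BJ)/def2-SVP, and barriers are counted from the minimum at the reactant end of the path; unless something else is named they are given in electronic energy, in the gas phase, at B3LYP-D3(BJ)/def2-SVP.

What does the dispersion term contribute to the barrier? According to the calculation, at B3LYP-D3(BJ)/def2-SVP, in electronic energy, the D3(BJ) dispersion term lowers the barrier, counted from the minimum at the reactant end of the path, by 1.4 kcal/mol.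

What does a single point at M06-2X/def2-TZVP do to the barrier? Here in electronic energy in the gas phase, the change from B3LYP-D3(BJ)/def2-SVP to M06-2X/def2-TZVP//B3LYP-D3(BJ)/def2-SVP raises the barrier, counted from the minimum at the reactant end of the path, by 4.1 kcal/mol.

And at ωB97M-V/def2-TZVP? For this one saddle point, in electronic energy in the gas phase, the change from B3LYP-D3(BJ)/def2-SVP to ωB97M-V/def2-TZVP//B3LYP-D3(BJ)/def2-SVP raises the barrier, counted from the minimum at the reactant end of the path, by 4.4 kcal/mol.

How high, then, is the barrier at each of these levels? In the computed energies, with the saddle point and the minima on both sides kept as optimised at B3LYP-D3(BJ)/def2-SVP, the barrier in electronic energy above the minimum at the reactant end of the path in the gas phase comes to 38.6 kcal/mol at B3LYP-D3(BJ)/def2-SVP, 40.0 kcal/mol at B3LYP/def2-SVP, 42.7 kcal/mol at M06-2X/def2-TZVP and 43.0 kcal/mol at ωB97M-V/def2-TZVP.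

What is the energy between the two ends of the path? The geometry's own level yields a reaction energy of -6.4 kcal/mol in electronic energy between the minima at the two ends of the path at B3LYP-D3(BJ)/def2-SVP in the gas phase. With the dispersion term left out the step has a reaction energy of -6.5 kcal/mol in electronic energy between the minima at the two ends of the path at B3LYP/def2-SVP//B3LYP-D3(BJ)/def2-SVP in the gas phase. The next single point comes to a reaction energy of -5.9 kcal/mol in electronic energy between the minima at the two ends of the path at M06-2X/def2-TZVP//B3LYP-D3(BJ)/def2-SVP in the gas phase. The remaining one shows a reaction energy of -6.3 kcal/mol in electronic energy between the minima at the two ends of the path at ωB97M-V/def2-TZVP//B3LYP-D3(BJ)/def2-SVP in the gas phase.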